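Which of the two orientations open to `[N-]=[N+]=Nc1c(F)c(F)c(F)c(F)c1F` and `CC(C)=COC(F)(F)F` in their cycloaddition has the lower barrier, and what can be said about the two transition states?

Start with the atoms as drawn. In the azide `Fc1c(F)c(F)c([N:3]=[N+:2]=[N-:9])c(F)c1F` the pentafluorophenyl ring sits on N3, N2 is the central nitrogen and N9 is the terminal one, bonded to N2 alone. In the alkene `C[C:4](C)=[CH:6]OC(F)(F)F` two methyl groups sit on C4, while C6, its doubly bonded neighbour, bears one hydrogen and the trifluoromethoxy group.

Each end of the azide can meet either carbon of the alkene, and that gives a fork with two paths. One path, the methyl-bearing carbon at substituted nitrogen, runs as `Fc1c(F)c(F)c([N:3]=[N+:2]=[N-:9])c(F)c1F.C[C:4](C)=[CH:6]OC(F)(F)F>>C[C:4]1(C)[N:3](c2c(F)c(F)c(F)c(F)c2F)[N:2]=[N:9][C@H:6]1OC(F)(F)F`. Here N3-C4 and N9-C6 form. The rival path, the methyl-bearing carbon at terminal nitrogen, runs as `Fc1c(F)c(F)c([N:3]=[N+:2]=[N-:9])c(F)c1F.C[C:4](C)=[CH:6]OC(F)(F)F>>C[C:4]1(C)[N:9]=[N:2][N:3](c2c(F)c(F)c(F)c(F)c2F)[C@H:6]1OC(F)(F)F`. Here N3-C6 and N9-C4 form. Either way the two new bonds close a ring of five atoms, C4-C6 drops to a single bond and N3-N2 drops to a single bond. The two products differ in which carbon is joined to N3: C4 with its methyl groups, or C6 with the trifluoromethoxy group.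

From the structures the forecaster reasoned that the pentafluorophenyl ring would pull electron density out of the azide. It reasoned that the alkene would then be the electron-rich partner. It thought that the oxygen lone pair would push density toward C4 and make C4 the nucleophilic end. The forecaster judged that N9 would be the electrophilic site of the azide. C4 should therefore pair with N9 and C6 with N3. The forecaster argued that the two methyl groups on C4 would repel the ring fluorines if C4 approached N3. The forecaster expected that the methyl-bearing carbon at terminal nitrogen path would have the lower barrier. It guessed a figure for the gap between the two barriers.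

What follows is electronic energy at ωB97M-V/def2-TZVP on geometries from B3LYP-D3(BJ)/def2-SVP in the gas phase, with each barrier counted from the separated molecules, wherever nothing else is named. Take the direction of the gap: the blind forecast that the methyl-bearing carbon at terminal nitrogen path would have the lower barrier holds: the barrier in electronic energy above the separated molecules at ωB97M-V/def2-TZVP//B3LYP-D3(BJ)/def2-SVP in the gas phase on the methyl-bearing carbon at terminal nitrogen path, 18.6 kcal/mol, is lower than that on the methyl-bearing carbon at substituted nitrogen path, 19.7 kcal/mol. The blind forecast of 4.0 kcal/mol for the gap by which the methyl-bearing carbon at terminal nitrogen path would lie below the other, both barriers taken in electronic energy above the separated molecules at ωB97M-V/def2-TZVP//B3LYP-D3(BJ)/def2-SVP in the gas phase, came out 2.9 kcal/mol too large.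

Now to the saddle points, where the reacting atoms form a ring of five atoms on each path. In the optimised structure of the one path, N3-C4 at the transition state of the methyl-bearing carbon at substituted nitrogen path, 2.22 Å, is longer than N9-C6, 2.08 Å. For the rival pairing, N3-C6 at the transition state of the methyl-bearing carbon at terminal nitrogen path, 2.19 Å, is longer than N9-C4, 2.09 Å. As to the position along the path, the transition state is early in both paths.

The bond orders are of Wiberg's kind, in the IAO basis and the charges are IAO charges, at B3LYP-D3(BJ)/def2-SVP. On the nitrogens, the two paths are about the same in the charge on N3 and the charge on N9, all at the transition state. At the carbons the calculation has a charge of 0.07 e on C4 at the transition state of the methyl-bearing carbon at substituted nitrogen path beside a charge of 0.03 e on C6. The rival path has a charge of 0.06 e on C6 at the transition state of the methyl-bearing carbon at terminal nitrogen path beside a charge of 0.02 e on C4.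

With barriers, lengths and charges in place, the answer to the question can be stated: the methyl-bearing carbon at terminal nitrogen path is favoured over the methyl-bearing carbon at substituted nitrogen path, of the paths computed. In numbers, the barrier in electronic energy above the separated molecules at ωB97M-V/def2-TZVP//B3LYP-D3(BJ)/def2-SVP in the gas phase of the methyl-bearing carbon at terminal nitrogen path lies 1.1 kcal/mol below that of the methyl-bearing carbon at substituted nitrogen path. The two products can be set side by side as well: the reaction energy in electronic energy between the separate, relaxed molecules of the two sides at ωB97M-V/def2-TZVP//B3LYP-D3(BJ)/def2-SVP in the gas phase on the methyl-bearing carbon at terminal nitrogen path, -36.1 kcal/mol, is lower than that on the methyl-bearing carbon at substituted nitrogen path, -30.9 kcal/mol. Last, the barriers at the geometry's own level: the barrier in electronic energy above the separated molecules at B3LYP-D3(BJ)/def2-SVP in the gas phase on the methyl-bearing carbon at substituted nitrogen path, 13.1 kcal/mol, and that on the methyl-bearing carbon at terminal nitrogen path, 12.3 kcal/mol, are about the same.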